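On the alkene side, `CN(C)C(=O)[C:6](C)=[CH2:9]`, C6 carries a methyl group and a dimethylamide group, attached through its carbonyl carbon, and is double-bonded to C9, a methylene end with two hydrogens. Its partner, `[CH:4]#[N+:3][NH-:1]`, is an open chain of three heavy atoms: C4 bears one hydrogen and a triple bond to N3, N3 bears the formal positive charge, and N1 bears one hydrogen and the formal negative charge. The product side is `CN(C)C(=O)[C@:6]1(C)[CH:4]=[N:3][NH:1][CH2:9]1`. As drawn, from left to right, this step is a 1,3-dipolar cycloaddition of a nitrile imine to an alkene. Two bonds are new on the product side, C4-C6 and N1-C9, and they close a five-membered ring of C6, C4, N3, N1 and C9. C6-C9 drops to a single bond, and C4-N3 is a double bond in the product. The drawing shows no pair of bonded atoms coming apart. The formal charges of N3 and N1 are absent from the product. C6 now has four carbon neighbours, C4, C9, the methyl carbon and the carbonyl carbon, and the product is drawn with one defined configuration at that centre. Electronic energies in the gas phase are used throughout; one set of geometries, optimised at B3LYP-D3(BJ)/def2-SVP, serves both levels; by reaction energy is meant the difference between the separate, relaxed molecules of the two sides. This step's reaction energy is -61.8 kcal/mol at M06-2X/def2-TZVP and -64.6 kcal/mol at ωB97M-V/def2-TZVP, a shift of -2.8 kcal/mol. Within the class, over 323 counted steps, the shift has a median of -3.4 kcal/mol, eight of ten from -4.1 kcal/mol to -2.9 kcal/mol; this step is among those counted and lies over that span. As to a further step of the class, take 3.4 kcal/mol off the value at M06-2X/def2-TZVP, and the result estimates its reaction energy at ωB97M-V/def2-TZVP, with a margin of 0.7 kcal/mol, as far as that span reaches from the median; such a margin covers the move from one level to the other and says nothing of the error left at the second. Applied to this step, the rule turns -61.8 kcal/mol into -65.2 kcal/mol (less 3.4 kcal/mol); the calculation at ωB97M-V/def2-TZVP has -64.6 kcal/mol; 0.6 kcal/mol apart, inside the margin; a step beyond the span's end nearer the median can still lie inside the margin, which is the span's longer side.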